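`C/[CH:5]=[CH:8]\[CH:9]=[CH2:3].CC(=O)OC[CH:4]=[O:6]>>CC(=O)OC[C@@H:4]1[C@@H:5](C)[CH:8]=[CH:9][CH2:3][O:6]1`

`C/[CH:5]=[CH:8]\[CH:9]=[CH2:3].C1COC([CH:4]=[O:6])O1>>C[C@@H:5]1[CH:8]=[CH:9][CH2:3][O:6][C@H:4]1C1OCCO1`

Taken from left to right as drawn, each of the two reactions is a hetero-Diels-Alder reaction of a diene with a heterodienophile.

One group separates the two structures: the substituent on the aldehyde carbon C4, an acetoxymethyl group in the acetoxymethyl member and a 1,3-dioxolan-2-yl group in the 1,3-dioxolan-2-yl member. The left-hand side of each reaction holds two molecules: an aldehyde with its C4-O6 double bond, and the diene, a chain of C5, C8, C9 and C3 with a methyl group on C5. The right-hand side of each holds one molecule, a six-membered ring of C4, C5, C8, C9, C3 and O6. Two bonds are new on that side: C5-C4 forms between the methyl-bearing end of the diene and the aldehyde carbon, and C3-O6 forms between the methylene end of the diene and the aldehyde oxygen. C4-O6 drops to a single bond, C5-C8 drops to a single bond, C9-C3 drops to a single bond, and C8-C9 rises to a double bond. The changed group sits directly on C4, an atom whose bonds change: on the left-hand side on the carbonyl carbon, on the right-hand side on the ring carbon between C5 and O6. The acetoxymethyl group is joined to C4 through its methylene carbon, the 1,3-dioxolan-2-yl group through the carbon between its two ring oxygens.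

Reaction energies are ranked with their signs, the more negative being the lower, and not ranked at 1.0 kcal/mol or less apart; only the level changes; the reaction energies stay electronic and in the gas phase; either member's reaction energy is a difference between the separate, relaxed molecules of the two sides: right-hand side less left-hand side; structures are not part of the comparison: reactants and products are those optimised at B3LYP-D3(BJ)/def2-SVP for both levels. At B3LYP/def2-SVP, -19.0 kcal/mol is computed as the reaction energy of the acetoxymethyl member, -23.5 kcal/mol as that of the 1,3-dioxolan-2-yl member; the two differ by 4.5 kcal/mol, with the 1,3-dioxolan-2-yl member the lower. The reaction energies at B3LYP-D3(BJ)/def2-SVP are -26.7 kcal/mol (the acetoxymethyl member) and -31.0 kcal/mol (the 1,3-dioxolan-2-yl member): the 1,3-dioxolan-2-yl member is lower in reaction energy by 4.3 kcal/mol. Subtracting the acetoxymethyl member's reaction energy from the 1,3-dioxolan-2-yl member's gives the energy of a formal exchange: the 1,3-dioxolan-2-yl member's reaction forwards, the acetoxymethyl member's backwards. From B3LYP/def2-SVP to B3LYP-D3(BJ)/def2-SVP, -7.7 kcal/mol is the shift of the acetoxymethyl member's reaction energy and -7.5 kcal/mol that of the 1,3-dioxolan-2-yl member's; with its sign, the difference is -4.5 kcal/mol before and -4.3 kcal/mol after the change, 0.2 kcal/mol apart. In this class, where 1,499 pairs of 1,358 reactions are counted, the median sizes are 6.8 kcal/mol for the shift of a reaction energy and 0.4 kcal/mol for the change of a difference; in eight pairs out of ten the change stays at 1.3 kcal/mol or less; a lower member is named at B3LYP/def2-SVP in 1,148 pairs; at B3LYP-D3(BJ)/def2-SVP that member stays lower in 1,013, gives way in 6, and the call is too close in 129; the pairs counted for the class include this pair. Looking ahead to the next pair of this class, estimate the difference at B3LYP-D3(BJ)/def2-SVP by the one at B3LYP/def2-SVP; eight times out of ten the two lie within 1.3 kcal/mol; the ranking is kept in 1,013 of 1,148 ranked pairs; single reaction energies are shifted at least twice as much, 6.8 kcal/mol against 0.4 kcal/mol in the median; the counts compare one setting with the other and give no verdict on either level. Held against that rule, this pair's difference changes by 0.2 kcal/mol, within the rule's 1.3 kcal/mol; the ranking is the same both times: the 1,3-dioxolan-2-yl member lies lower at B3LYP/def2-SVP and at B3LYP-D3(BJ)/def2-SVP.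

How often such an estimate holds was counted on some computed cases of the class; for further cases it may hold less often.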